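`[N-:7]=[N+:1]=[O:4].C[C:6](Oc1ccccc1)=[CH2:9]`

Two bonds have to be made: O4-C6 and N7-C9. C6-C9 drops to a single bond, and O4-N1 drops to a single bond. I write the reaction down so that I can read the atoms off it: `[N-:7]=[N+:1]=[O:4].C[C:6](Oc1ccccc1)=[CH2:9]>>C[C@:6]1(Oc2ccccc2)[O:4][N:1]=[N:7][CH2:9]1`.

As drawn, from left to right, this step is a 1,3-dipolar cycloaddition of nitrous oxide to an alkene.

I take the partners one at a time. The three-atom partner is a chain: N7, N1, O4. N1 carries the positive formal charge and N7 the negative one. In the alkene, C6 holds the methyl group and the phenoxy group, and C9 is a methylene end. That gives me the pairing. O4 goes to C6. N7 goes to C9.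

Now I check the drawn product. The ring holds five atoms: C6, O4, N1, N7 and C9. O4 has two single bonds, one to N1 and one to C6. C9 is a ring methylene between C6 and N7. C6 keeps its methyl and phenoxy groups and has four single bonds. The benzene ring of the phenoxy group is drawn alike on both sides. I leave it aside. The formal charges are gone from the product as drawn. The structures are settled, so I move on to the path.

I fix my terms now. Energies are given in electronic energy at B3LYP-D3(BJ)/def2-SVP in the gas phase and a barrier is counted from the complex of the two partners, unless something else is named. Charges are IAO charges and bond orders are Wiberg bond orders in the IAO basis.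

The two atom pairs to watch are O4 with C6 and N7 with C9. The point at 5% of the stretch of the path in which the bonds change has an electronic energy at B3LYP-D3(BJ)/def2-SVP in the gas phase of 15.8 kcal/mol above the complex of the two partners, with 2.53 Å for O4-C6 (bond order 0.05), 2.37 Å for N7-C9 (0.09).

Where does the transition state lie? The transition state lies at 37% of the stretch of the path in which the bonds change.

How high is it? The calculation finds a barrier of 25.9 kcal/mol at B3LYP-D3(BJ)/def2-SVP in the gas phase, in electronic energy, above the complex of the two partners. Beside it stands a barrier of 31.1 kcal/mol at ωB97M-V/def2-TZVP//B3LYP-D3(BJ)/def2-SVP in the gas phase, in electronic energy, above the complex of the two partners.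

Do the two new bonds change together or one after the other? Along the path O4-C6 lags behind N7-C9. N7-C9 reaches half of its change at 39% of the stretch of the path in which the bonds change, and O4-C6 reaches half of its change at 65% of that stretch. The path has a single stage.

I go back to the same two pairs, O4 with C6 and N7 with C9. The point at 52% of the stretch of the path in which the bonds change has an electronic energy at B3LYP-D3(BJ)/def2-SVP in the gas phase of 22.7 kcal/mol above the complex of the two partners, with 2.13 Å for O4-C6 (bond order 0.35), 1.78 Å for N7-C9 (0.70).

From the point at 52% of that stretch the energy has 28.1 kcal/mol yet to fall to the minimum at the product end of the path. The step comes out with a reaction energy of -5.4 kcal/mol at B3LYP-D3(BJ)/def2-SVP in the gas phase, in electronic energy, between the minima at the two ends of the path.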